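Start with what sits around the reacting atoms in `c1ccc(O/[CH:6]=[CH:2]\[CH2:1][O:7][CH:4]=[CH2:9])cc1`. C6 carries a phenoxy group and is joined by a cis double bond to C2. C2 is bonded to the methylene carbon C1, and C1 hangs on the ether oxygen O7. On the other side of O7 stands a vinyl group, C4 and its terminal carbon C9. To reach `c1ccc(O[C@H:6]([CH2:9][CH:4]=[O:7])[CH:2]=[CH2:1])cc1`, C9-C6 forms and O7-C1 breaks. C4-O7 rises to a double bond, giving an aldehyde, and C1-C2 rises to a double bond, giving a terminal vinyl group. C9-C4 drops to a single bond, and C2-C6 drops to a single bond. The reacting atoms form a ring of six atoms at the transition state, and its shape is a chair.

The forecaster reasoned that the new aldehyde should be the main source of the energy released. It reasoned that the reactant gives up its conjugated phenoxy enol ether, so the release should be somewhat smaller than for an unsubstituted allyl vinyl ether. For the climb, the forecaster thought that the oxygen on C6 would steady positive character on the allyl part and help somewhat. It reasoned that the cis double bond would push the phenoxy group into a pseudoaxial place in the chair at some cost. The forecaster concluded that the two effects should cancel and leave the climb close to that of the parent system.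

Before any energy, the convention: unless something else is named, an energy here is an electronic energy at ωB97M-V/def2-TZVP on geometries from B3LYP-D3(BJ)/def2-SVP in the gas phase, and a barrier is counted from the reactant at its lowest located minimum. For this rearrangement the calculation gives a barrier of 33.3 kcal/mol in electronic energy above the reactant at its lowest located minimum at ωB97M-V/def2-TZVP//B3LYP-D3(BJ)/def2-SVP in the gas phase. The blind forecast of 26.0 kcal/mol for the barrier in electronic energy above the reactant at its lowest located minimum at ωB97M-V/def2-TZVP//B3LYP-D3(BJ)/def2-SVP in the gas phase was 7.3 kcal/mol too low. Across the whole step the computed result is a -16.3 kcal/mol reaction energy in electronic energy between the separate, relaxed molecules of the two sides at ωB97M-V/def2-TZVP//B3LYP-D3(BJ)/def2-SVP in the gas phase. On the energy released, the blind forecast of -18.0 kcal/mol for the reaction energy in electronic energy between the separate, relaxed molecules of the two sides at ωB97M-V/def2-TZVP//B3LYP-D3(BJ)/def2-SVP in the gas phase was 1.7 kcal/mol too low, which counts as a hit.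

One saddle point can be quoted in several kinds of energy. Next in line comes a barrier of 31.4 kcal/mol in electronic energy with zero-point energy above the reactant at its lowest located minimum at ωB97M-V/def2-TZVP//B3LYP-D3(BJ)/def2-SVP in the gas phase. With thermal terms added there is a barrier of 31.1 kcal/mol in enthalpy above the reactant at its lowest located minimum at ωB97M-V/def2-TZVP//B3LYP-D3(BJ)/def2-SVP in the gas phase. The harmonic treatment yields a barrier of 32.7 kcal/mol in free energy (harmonic, 1 atm) above the reactant at its lowest located minimum at ωB97M-V/def2-TZVP//B3LYP-D3(BJ)/def2-SVP in the gas phase. With the soft vibrations handled differently, going from electronic energy to free energy (low modes after Grimme, 1 atm) at B3LYP-D3(BJ)/def2-SVP in the gas phase lowers the barrier, counted from the reactant at its lowest located minimum, by 1.1 kcal/mol. The standard state of a free energy for dissolved species fixes a reference concentration for every species in place of a reference gas pressure. Changing it leaves a barrier of 32.7 kcal/mol in free energy (harmonic, 1 M) above the reactant at its lowest located minimum at ωB97M-V/def2-TZVP//B3LYP-D3(BJ)/def2-SVP in the gas phase.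

The starting point of the count is the remaining choice. Following the path back from the saddle point ends in a minimum of its own, and from there the molecule faces a barrier of 32.1 kcal/mol in electronic energy above the minimum at the reactant end of the path at ωB97M-V/def2-TZVP//B3LYP-D3(BJ)/def2-SVP in the gas phase.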